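Which groups sit on the atoms that react? That has to be settled from the drawing alone, so the drawing comes first: `CC(=O)O[C@@H:8]1[C:1](=O)[CH:2]=[C:9]1C>>CC(=O)O/[CH:8]=[C:9](/C)[CH:2]=[C:1]=O`. On the left stands a four-membered carbon ring. C1 is its carbonyl carbon. C8, bonded to C1, carries one hydrogen and the ester group, joined through its oxygen. C2, the other neighbour of C1, carries one hydrogen and is doubly bonded to C9. C9 carries the methyl group and closes the ring back to C8. The ester oxygen therefore stands directly on one end of the ring bond that breaks, and the carbonyl group forms the other end.

What must change between the two sides of the arrow? On the right the ring is gone. C1-C8 breaks. C1-C2 rises to a double bond. C9-C8 rises to a double bond. C2-C9 drops to a single bond. The ester group stays on C8 and the methyl group stays on C9. Among the four ring carbons and the carbonyl oxygen the left side holds two double bonds, and the right side holds three. A drawing fixes which atoms are joined, and it fixes no energy.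

As drawn, from left to right, this step is an electrocyclic ring opening of a cyclobutenone to a vinylketene.

What can be argued from the structures, with no number yet? The forecaster reasoned that the ester oxygen on C8 would push electron density into the breaking bond as it lengthens. It reasoned that this push should bring the barrier down. The forecaster thought that the carbonyl oxygen on C1 would help too. It judged the methyl group on C9 to be mostly a spectator. The forecaster judged that the step would be roughly thermoneutral or modestly endothermic. It concluded that the transition state should be central. The forecaster pictured bond breaking and the pi shift running over one transition state, and it expected one stage.

Each of those claims needs a number, and the terms of the numbers come next. The level is B3LYP-D3(BJ)/def2-SVP in the gas phase and the energies are given in electronic energy, unless something else is named; a barrier is counted from the minimum at the reactant end of the path. By bond order is meant the Wiberg bond order in the IAO basis.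

The bond to watch is the one that breaks. How long is C1-C8 on the way up, and what has the climb cost there? At 5% of the stretch of the path in which the bonds change the electronic energy at B3LYP-D3(BJ)/def2-SVP in the gas phase is 14.6 kcal/mol above the minimum at the reactant end of the path, with C1-C8 at 1.70 Å (bond order 0.82).

Next question: where is the summit of the path? The transition state lies at 55% of the stretch of the path in which the bonds change. The same bond has to be read again at that summit, with the energy beside it. At 55% of the stretch of the path in which the bonds change the electronic energy at B3LYP-D3(BJ)/def2-SVP in the gas phase is 33.7 kcal/mol above the minimum at the reactant end of the path, with C1-C8 at 2.12 Å (bond order 0.40). The point at 55% of that stretch is not the path's end: its energy stands 39.6 kcal/mol above the minimum at the product end of the path. The calculation gives a reaction energy of -5.9 kcal/mol in electronic energy between the minima at the two ends of the path at B3LYP-D3(BJ)/def2-SVP in the gas phase.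

Where does the summit stand against the progress of the breaking bond? C1-C8 reaches half of its change at 48% of the stretch of the path in which the bonds change. On where the summit stands, the blind forecast that the transition state would be central holds: judged by how far the bond changes have come, the transition state is central.

How high, then, is the step? The climb comes out as a barrier of 33.7 kcal/mol in electronic energy above the minimum at the reactant end of the path at B3LYP-D3(BJ)/def2-SVP in the gas phase, and beside it stands a barrier of 37.1 kcal/mol in electronic energy above the minimum at the reactant end of the path at ωB97M-V/def2-TZVP//B3LYP-D3(BJ)/def2-SVP in the gas phase. The blind forecast of 26.0 kcal/mol for the barrier in electronic energy above the minimum at the reactant end of the path at B3LYP-D3(BJ)/def2-SVP in the gas phase came out 7.7 kcal/mol too low.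

What of the path as a whole? The blind forecast that the path would run in one stage holds: the path has a single stage.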